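`C/[C:5](c1ccccc1)=[S+:4]\[O-:6].FC(F)(F)[C:1]#[CH:3]`

Reading the drawing: C5 carries a methyl group and a phenyl ring and is double-bonded to S4, S4 is bonded to O6, C1 carries the trifluoromethyl group, and C3 is the terminal alkyne carbon with its hydrogen: `C/[C:5](c1ccccc1)=[S+:4]\[O-:6].FC(F)(F)[C:1]#[CH:3]>>C[C@@:5]1(c2ccccc2)[S:4][O:6][C:1](C(F)(F)F)=[CH:3]1`. S4 bears a formal plus charge and O6 a formal minus charge.

As drawn, from left to right, this step is a 1,3-dipolar cycloaddition of a sulfine (a thiocarbonyl oxide) to an alkyne. Partner A is `C/[C:5](=[S+:4]\[O-:6])c1ccccc1`, which bears S4, C5 and O6, and partner B is `[CH:3]#[C:1]C(F)(F)F`, which bears C1 and C3.

Two bonds form, C5-C3 and O6-C1, and they close a five-membered ring that holds S4 and O6 side by side. In the product C5-S4 drops to a single bond, and the triple bond C3-C1 ends up double.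

What can be guessed from that alone? The forecaster reasoned that the methyl and phenyl groups on C5 would make the approach of C3 costly. It reasoned that the trifluoromethyl group would drain electron density from the triple bond, and that negatively charged O6 would be the natural nucleophilic end. The forecaster concluded that the O6-C1 contact should be short at the saddle point, and that the C5-C3 contact should stay long, with O6-C1 further along by bond order. The forecaster reasoned that the dipole would have to bend and the alkyne would have to distort, and that frontier-orbital overlap with the oxygen should help pay for this.

Now the saddle point itself. How long are the two new contacts there? The optimised structure has C5-C3 at 2.25 Å and O6-C1 at 2.08 Å at the transition state. On the carbon-carbon contact: the forecast of 2.35 Å for C5-C3 came out 0.10 Å too long, which counts as a hit. For the oxygen contact, the forecast of 2.05 Å for O6-C1 came out 0.03 Å too short, which counts as a hit.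

The bond orders are of Wiberg's kind, in the IAO basis and the charges are IAO charges, at B3LYP-D3(BJ)/def2-SVP. How far has each new bond come? The bond order of C5-C3 at the transition state, 0.31, and that of O6-C1, 0.31, are about the same. C5-C3 stands at 31% of its change in bond order at the transition state, and O6-C1 stands at 28% of its change in bond order. The blind forecast that O6-C1 would be further along than C5-C3 at the transition state stays open: the calculation does not settle it. Around those two contacts the calculation has C5-S4 with a bond order of 1.26 at the transition state, C3-C1 with a bond order of 2.48 and S4-O6 with a bond order of 1.14. Where does this point lie on the path? The transition state is early, and on average the two forming bonds stand at 30% of their change in bond order at the transition state. The path runs in one stage.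

Which partner gives electrons? Partner A has given up 0.05 e of charge at the transition state, and partner B has taken up 0.05 e of charge at the transition state. The frontier orbitals go the same way round: the gap from the HOMO of partner B to the LUMO of partner A at B3LYP-D3(BJ)/def2-SVP, 6.5 eV, is larger than the gap from the HOMO of partner A to the LUMO of partner B at B3LYP-D3(BJ)/def2-SVP, 5.8 eV.

Energies next. What follows is electronic energy with zero-point energy at ωB97M-V/def2-TZVP on geometries from B3LYP-D3(BJ)/def2-SVP in the gas phase wherever nothing else is named, with each barrier counted from the separated molecules. What does it cost to bend each partner into shape? The electronic distortion energy of partner A at B3LYP-D3(BJ)/def2-SVP in the gas phase, 13.1 kcal/mol, is larger than that of partner B, 10.1 kcal/mol. The two bent partners then meet with an electronic interaction energy of -12.8 kcal/mol between the two distorted partners at the transition state at B3LYP-D3(BJ)/def2-SVP in the gas phase.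

How high is the step as a whole? The calculation gives a 20.1 kcal/mol barrier in electronic energy with zero-point energy above the separated molecules at ωB97M-V/def2-TZVP//B3LYP-D3(BJ)/def2-SVP in the gas phase. The blind forecast of 17.0 kcal/mol for the barrier in electronic energy with zero-point energy above the separated molecules at ωB97M-V/def2-TZVP//B3LYP-D3(BJ)/def2-SVP in the gas phase came out 3.1 kcal/mol too low.

And where does the step end? At the far side of the path stands a reaction energy in electronic energy with zero-point energy between the separate, relaxed molecules of the two sides at ωB97M-V/def2-TZVP//B3LYP-D3(BJ)/def2-SVP in the gas phase that comes to -47.6 kcal/mol.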